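`COC(=O)[C:4](C)=[N+:1]=[N-:6].N#C[C:5]#[CH:8]`

Two new bonds have to be made here: C4-C5 forms and N6-C8 forms. No bond is cut outright. The partners are the diazo ester `COC(=O)[C:4](C)=[N+:1]=[N-:6]` and the cyano alkyne `N#C[C:5]#[CH:8]`. C4 is the diazo carbon; it carries the methyl group and the ester group and is joined to N1, which in turn holds the terminal N6. On the alkyne, C5 bears the cyano group and C8 bears the hydrogen. As drawn, C4-N1 drops to a single bond in the product. The alkyne bond C5-C8 goes from triple to double on the same drawing. The product `COC(=O)[C@:4]1(C)[N:1]=[N:6][CH:8]=[C:5]1C#N` is a five-membered ring in which C4 has become a carbon with four different neighbours.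

At the saddle point the reacting atoms form a ring of five atoms, with the ester carbonyl group s-cis to the reacting C4-N1 double bond. As for the convention of what comes next, the level is B3LYP-D3(BJ)/def2-SVP in the gas phase and the energies are given in electronic energy, unless something else is named; a barrier is counted from the separated molecules. The saddle point and the minima on both sides were optimised at that level, and every other level is a single point on those geometries.

How high is the climb for a chemist who wants to quote one figure? How far does that figure depend on the level named beside it?

The shifts come before the barriers themselves. With the dispersion term left off, in electronic energy in the gas phase, the change from B3LYP-D3(BJ)/def2-SVP to B3LYP/def2-SVP//B3LYP-D3(BJ)/def2-SVP raises the barrier, counted from the separated molecules, by 8.1 kcal/mol. For the next level, in electronic energy in the gas phase, the change from B3LYP-D3(BJ)/def2-SVP to M06-2X/def2-TZVP//B3LYP-D3(BJ)/def2-SVP raises the barrier, counted from the separated molecules, by 5.3 kcal/mol. Going on down the line, in electronic energy in the gas phase, the change from B3LYP-D3(BJ)/def2-SVP to PBE0-D3(BJ)/def2-TZVP//B3LYP-D3(BJ)/def2-SVP raises the barrier, counted from the separated molecules, by 1.1 kcal/mol. For the remaining level, in electronic energy in the gas phase, the change from B3LYP-D3(BJ)/def2-SVP to ωB97X-D/6-311+G(d,p)//B3LYP-D3(BJ)/def2-SVP raises the barrier, counted from the separated molecules, by 4.7 kcal/mol.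

Now the barriers, in the same order of levels: on the geometries optimised at B3LYP-D3(BJ)/def2-SVP, the saddle point's and those of the minima on both sides, the barrier in electronic energy above the separated molecules in the gas phase comes to 10.4 kcal/mol at B3LYP-D3(BJ)/def2-SVP, 18.4 kcal/mol at B3LYP/def2-SVP, 15.7 kcal/mol at M06-2X/def2-TZVP, 11.4 kcal/mol at PBE0-D3(BJ)/def2-TZVP and 15.0 kcal/mol at ωB97X-D/6-311+G(d,p).

What does ring closure give back? At the geometry's own level the calculation finds a reaction energy in electronic energy between the separate, relaxed molecules of the two sides at B3LYP-D3(BJ)/def2-SVP in the gas phase that comes to -45.0 kcal/mol. Next stands a reaction energy in electronic energy between the separate, relaxed molecules of the two sides at B3LYP/def2-SVP//B3LYP-D3(BJ)/def2-SVP in the gas phase that comes to -37.9 kcal/mol. Then comes a reaction energy in electronic energy between the separate, relaxed molecules of the two sides at M06-2X/def2-TZVP//B3LYP-D3(BJ)/def2-SVP in the gas phase that comes to -43.7 kcal/mol. The fourth entry is a reaction energy in electronic energy between the separate, relaxed molecules of the two sides at PBE0-D3(BJ)/def2-TZVP//B3LYP-D3(BJ)/def2-SVP in the gas phase that comes to -50.5 kcal/mol. The series closes with a reaction energy in electronic energy between the separate, relaxed molecules of the two sides at ωB97X-D/6-311+G(d,p)//B3LYP-D3(BJ)/def2-SVP in the gas phase that comes to -48.6 kcal/mol.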